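Bonds to make and break in `CC[S+:1]([CH2:9][CH3:2])[CH-:4]c1cc(F)cc(F)c1>>[CH2:2]=[CH2:9].CC[S:1][CH2:4]c1cc(F)cc(F)c1`: H2-C4 forms, H2-C2 breaks, C9-S1 breaks. The step drawn here, read from left to right, is an alpha',beta elimination of a free sulfonium ylide over five centres, the ylide carbon taking the beta hydrogen, giving an alkene and a sulfide. Notes to self on the left side: it is one molecule, the ylide `CC[S+:1]([CH-:4]c1cc(F)cc(F)c1)[CH2:9][CH3:2]`, with a formal plus on S1 and a formal minus on C4. S1 has three carbons on it: C4, C9 and the carbon of a second ethyl group. C9 and C2 make up the ethyl group that reacts, C9 being the carbon on sulfur and C2 the methyl end, which holds H2. The aryl group on C4 is a phenyl ring with two fluorines, each meta to the ring carbon bonded to C4, and C4 also bears one hydrogen. The right side is two molecules: ethene `[CH2:2]=[CH2:9]` and the sulfide `CC[S:1][CH2:4]c1cc(F)cc(F)c1`. C2-C9 rises to a double bond, with C2 and C9 as the two methylene ends of ethene. Hydrogen count, worth keeping straight: C2 has three in the ylide and two in ethene, while C4 has one in the ylide and two in the sulfide, where it is a methylene carbon. S1 has two carbons on it in the sulfide, and neither S1 nor C4 carries a formal charge there. The two reaction energies told here are taken between the separate, relaxed molecules of the two sides, as the product side's energy less the reactant side's; everything here is at B3LYP-D3(BJ)/def2-SVP in the gas phase, the geometries and harmonic frequencies too; in this class one molecule becomes two; 298.15 K, every species an ideal gas at 1 atm; the entropy term means minus the temperature times the entropy of the product side less that of the reactant side, so lost entropy shows as a plus. For this step the calculation gives a reaction energy of -17.7 kcal/mol in electronic energy and of -29.6 kcal/mol in free energy: its correction is -11.9 kcal/mol. One molecule ends as two, so vibration has turned into free motion: the entropy term alone comes to -10.7 kcal/mol; the remaining -1.2 kcal/mol of the correction comes from zero-point energy and thermal enthalpy. Taking every class together, over 8,900 computed steps in which one molecule becomes two, none larger than 27 non-hydrogen atoms, the corrections centre on a median of -15.2 kcal/mol, with four in five between -17.1 kcal/mol and -13.4 kcal/mol; so the rule by the count of molecules reads, for a step of no known class: its electronic reaction energy less 15.2 kcal/mol, with 1.9 kcal/mol as the margin. The margin is too narrow for some kinds of splitting, though, which take off about 18 kcal/mol. Taken by itself, this class has 62 counted steps with a median correction of -13.0 kcal/mol, and -13.9 kcal/mol to -12.0 kcal/mol holds four in five; this step lies over that range. To estimate the reaction energy in free energy of a further step of this class, take 13.0 kcal/mol off its electronic reaction energy and allow a margin of 1.0 kcal/mol, and at least four in five of the counted corrections lie that near the median; a margin here is on the correction alone, not on the reaction energy's own accuracy. Here the rule by the count of molecules yields -32.9 kcal/mol and the calculation -29.6 kcal/mol: a gap of 3.3 kcal/mol, outside that rule's margin of 1.9 kcal/mol. By the class's rule the estimate is -17.7 kcal/mol less 13.0 kcal/mol, or -30.7 kcal/mol: a gap of 1.1 kcal/mol to the computed -29.6 kcal/mol, outside that rule's margin of 1.0 kcal/mol; of the two the class's rule lands nearer.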